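`O=[c:2]1[o:7][c:5](-c2ccc(-c3ncco3)cc2)[n:4][s:8]1`

The ring carbon C5 carries a phenylene ring, and the para position of that ring carries an oxazole ring, joined through the oxazole carbon that lies between its oxygen and its nitrogen. The neighbours of C5 in the heterocycle are O7 and N4. C2 stands between O7 and S8 and carries an exocyclic carbonyl oxygen. Going round the ring from C2 leads to O7, C5, N4, S8 and back to C2. The heterocycle as drawn is a five-membered ring of one sulfur, one nitrogen, one oxygen and two carbons, and it has no formal charges. The reaction as drawn is `O=[c:2]1[o:7][c:5](-c2ccc(-c3ncco3)cc2)[n:4][s:8]1>>O=[C:2]=[O:7].c1coc(-c2ccc([C:5]#[N+:4][S-:8])cc2)n1`. The right side holds two separate fragments. One contains C2, O7 and the carbonyl oxygen: this is carbon dioxide, `O=[C:2]=[O:7]`. The other contains C5, N4 and S8 on the aryl group: this is the nitrile sulfide `[S-:8][N+:4]#[C:5]c1ccc(-c2ncco2)cc1`, with a formal positive charge on N4 and a formal negative charge on S8. Reading the bonds across the arrow, C5-O7 breaks and S8-C2 breaks, so the ring is cut at two places and opens into these two fragments. No bond forms between atoms that were apart. C2-O7, a single bond in the ring, rises to a double bond in carbon dioxide, and C5-N4 ends as the triple bond of the nitrile sulfide. The bond between nitrogen and sulfur stands on both sides of the arrow, and the phenylene and oxazole rings pass through unchanged as drawn. The question is how high the barrier of this ring cleavage stands. Each number in a solvent rests on single points at the gas-phase geometries, in electronic energy at B3LYP-D3(BJ)/def2-SVP, and is set against the gas phase; the barrier is counted from the minimum at the reactant end of the path; up to 0.5 kcal/mol counts as about the same. The calculation gives the step a barrier of 33.8 kcal/mol in the gas phase. In the conductor-like model acetonitrile lowers the barrier by 0.9 kcal/mol and toluene lowers it by 0.4 kcal/mol: the second counts as about the same as in the gas phase. In SMD acetonitrile lowers the barrier by 1.3 kcal/mol and toluene lowers it by 0.8 kcal/mol. For each solvent the two continuum models, the conductor-like one and SMD, give barriers within 0.5 kcal/mol of each other. By charge is meant the IAO charge. The labelled atoms are the carbonyl carbon C2, the ring oxygen O7, the aryl-bearing carbon C5, the ring nitrogen N4 and the ring sulfur S8; at them C5-O7 and S8-C2 break, C2-O7 rises to a double bond and C5-N4 rises to a triple bond. At the transition state the labelled atoms bear 0.20 e less charge, signs aside, than at the reactant end of the path. Take 100 steps computed alike whose labelled atoms bear over 0.10 e less charge, signs aside, at the transition state: acetonitrile in the conductor-like model lowers the barrier in 31 of them, leaves it about the same in 35 and raises it in 34; this step is among the 31 with the lower barrier; in SMD acetonitrile lowers this step's barrier. B3LYP-D3(BJ)/def2-SVP puts this step's gas-phase barrier too low: on the same geometries ωB97M-V/def2-TZVP gives 41.7 kcal/mol.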